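`COC(=O)[C@@]1(SC)C[C@H:2]2[N:1]=[N:9][C@:5]1(C)[N:4]=[N:7]2`

C5-N4 and N7-C2 are the bonds to find in this reaction: `COC(=O)[C@@]1(SC)C[C@H:2]2[N:1]=[N:9][C@:5]1(C)[N:4]=[N:7]2>>COC(=O)[C@@]1(SC)C[CH:2]=[N:1][N:9]=[C:5]1C.[N:7]#[N:4]`. The step drawn here, read from left to right, is a retro-Diels-Alder loss of dinitrogen from the bridged adduct of an azine and an alkene or allene. One molecule stands on the left, `COC(=O)[C@@]1(SC)C[C@H:2]2[N:1]=[N:9][C@:5]1(C)[N:4]=[N:7]2`, and two stand on the right, `COC(=O)[C@@]1(SC)C[CH:2]=[N:1][N:9]=[C:5]1C` and `[N:7]#[N:4]`. The reactant is a caged bicycle of eight ring atoms, with three bridges running between two bridgehead carbons. Those bridgeheads are C2 and C5. One bridge is the nitrogen-nitrogen double bond of N1 and N9, and a second is the nitrogen-nitrogen double bond of N4 and N7. The third bridge has two carbons, a methylene and a carbon bearing the methyl ester group and the methylthio group. C5 carries a methyl group, and C2 carries a hydrogen. C5-N4 breaks and N7-C2 breaks in the same step, and this frees N4 and N7 as dinitrogen, in which N4-N7 is a triple bond. No two atoms that stand apart on the left are joined on the right. C2-N1 rises to a double bond. C5-N9 rises to a double bond. N1-N9 drops to a single bond. The ring product has six ring atoms and holds a carbon-nitrogen double bond, a nitrogen-nitrogen single bond and a second carbon-nitrogen double bond in a row. C2 and C5 are stereocentres as drawn on the left and carry no stereo mark on the right. No atom on either side bears a formal charge. Both reaction energies are differences between the separate, relaxed molecules of the two sides, product side less reactant side; the geometries, the harmonic frequencies and the energies all come from one level, B3LYP-D3(BJ)/def2-SVP in the gas phase; throughout this class one molecule becomes two. This step's reaction energy is -36.4 kcal/mol in electronic energy and -40.2 kcal/mol with zero-point energy: a correction of -3.8 kcal/mol. The correction is a change in zero-point energy, the energy that every vibration keeps even at absolute zero: two molecules made from one have fewer vibrations together than the one had. For the 8,144 computed steps of whatever class in which one molecule becomes two, the largest with 24 non-hydrogen atoms, the median correction is -3.8 kcal/mol, four in five from -5.0 kcal/mol to -2.4 kcal/mol; for a step whose class is not counted, that gives: electronic reaction energy less 3.8 kcal/mol, margin 1.4 kcal/mol. Narrowed to this class (538 counted steps) the median correction is -4.1 kcal/mol and four in five fall between -4.4 kcal/mol and -3.8 kcal/mol; the step told here stands at the upper end of that range. On a further step of the class the estimate of the reaction energy with zero-point energy is its electronic reaction energy less 4.1 kcal/mol, give or take 0.3 kcal/mol (how far that range reaches from its median); the two margins come from how far the corrections scatter; the error of the level itself is in neither. On this step the rule by the count of molecules gives -40.2 kcal/mol, which is the computed value to the tenth. By the class's rule the estimate is -36.4 kcal/mol less 4.1 kcal/mol, or -40.5 kcal/mol: a gap of 0.3 kcal/mol to the computed -40.2 kcal/mol, inside that rule's margin of 0.3 kcal/mol; on this step the rule by the count of molecules is the closer of the two.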